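`Br[C:2]#[N+:6][O-:3].CC(=O)[C:1](C)=[CH2:9]`

The question is how high the barrier of this step is, and how its value varies with the kind of energy quoted. In one partner, C2 carries a bromine and is triple-bonded to N6, which bears O3; the formal charges are plus on N6 and minus on O3. In the other partner, C1 carries a methyl group and an acetyl group and is double-bonded to the methylene end C9. The reaction as drawn is `Br[C:2]#[N+:6][O-:3].CC(=O)[C:1](C)=[CH2:9]>>CC(=O)[C@@:1]1(C)[O:3][N:6]=[C:2](Br)[CH2:9]1`. As drawn, from left to right, this step is a 1,3-dipolar cycloaddition of a nitrile oxide to an alkene. Two bonds form, C2-C9 and O3-C1, while C9-C1 drops to a single bond and C2-N6 drops to a double bond. The product holds a five-membered ring, with the bromine on C2 and the methyl and acetyl groups on C1.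

From the structures the forecaster reasoned that the bromine on C2 would keep the dipole reactive. The acetyl group should speed the addition, and the methyl group on C1 should push the other way. A contact between the carbonyl oxygen and the incoming dipole should add a cost. The forecaster expected the step to release energy, since two pi bonds would be traded for two sigma bonds. It reasoned that using up a reactive dipole would add to that release, and that the quaternary centre at C1 would take some back. The lost conjugation between ketone and alkene should also cost some stabilization.

At the saddle point the acetyl carbonyl group is s-cis to the reacting C9-C1 double bond, and the reacting atoms form a ring of five atoms. Unless something else is named, barriers are counted from the separated molecules and given in electronic energy, in the gas phase, at ωB97M-V/def2-TZVP//B3LYP-D3(BJ)/def2-SVP. Electronic energy is the start, and the calculation gives an 8.0 kcal/mol barrier above the separated molecules, in electronic energy at ωB97M-V/def2-TZVP//B3LYP-D3(BJ)/def2-SVP in the gas phase. The blind forecast of 12.0 kcal/mol for the barrier in electronic energy above the separated molecules at ωB97M-V/def2-TZVP//B3LYP-D3(BJ)/def2-SVP in the gas phase came out 4.0 kcal/mol too high.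

Zero-point energy is the next term, and the saddle point then carries an 8.6 kcal/mol barrier above the separated molecules, in electronic energy with zero-point energy at ωB97M-V/def2-TZVP//B3LYP-D3(BJ)/def2-SVP in the gas phase. Enthalpy assigns the saddle point a 7.9 kcal/mol barrier above the separated molecules, in enthalpy at ωB97M-V/def2-TZVP//B3LYP-D3(BJ)/def2-SVP in the gas phase. Going from electronic energy to enthalpy at B3LYP-D3(BJ)/def2-SVP in the gas phase moves the barrier, counted from the separated molecules, by 0.1 kcal/mol: the two values count as about the same.

Free energy is the next kind, and here the saddle point has a 20.6 kcal/mol barrier above the separated molecules, in free energy (harmonic, 1 atm) at ωB97M-V/def2-TZVP//B3LYP-D3(BJ)/def2-SVP in the gas phase. Going from electronic energy to free energy (harmonic, 1 atm) at B3LYP-D3(BJ)/def2-SVP in the gas phase raises the barrier, counted from the separated molecules, by 12.6 kcal/mol. The treatment of low modes is the next choice, and the one after Grimme yields a 20.6 kcal/mol barrier above the separated molecules, in free energy (low modes after Grimme, 1 atm) at ωB97M-V/def2-TZVP//B3LYP-D3(BJ)/def2-SVP in the gas phase. The standard state is the remaining choice, and the harmonic treatment then yields an 18.7 kcal/mol barrier above the separated molecules, in free energy (harmonic, 1 M) at ωB97M-V/def2-TZVP//B3LYP-D3(BJ)/def2-SVP in the gas phase. With the low modes after Grimme, that standard state yields an 18.7 kcal/mol barrier above the separated molecules, in free energy (low modes after Grimme, 1 M) at ωB97M-V/def2-TZVP//B3LYP-D3(BJ)/def2-SVP in the gas phase.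

The last question is where the step leads. The step has a reaction energy that comes to -54.5 kcal/mol between the minima at the two ends of the path, in electronic energy at ωB97M-V/def2-TZVP//B3LYP-D3(BJ)/def2-SVP in the gas phase. The same minima return a reaction energy that comes to -44.2 kcal/mol between the minima at the two ends of the path, in electronic energy at B3LYP-D3(BJ)/def2-SVP in the gas phase. The separated molecules show a reaction energy that comes to -58.8 kcal/mol between the separate, relaxed molecules of the two sides, in electronic energy at ωB97M-V/def2-TZVP//B3LYP-D3(BJ)/def2-SVP in the gas phase. The blind forecast of -45.0 kcal/mol for the reaction energy in electronic energy between the separate, relaxed molecules of the two sides at ωB97M-V/def2-TZVP//B3LYP-D3(BJ)/def2-SVP in the gas phase came out 13.8 kcal/mol too high.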